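Which groups sit on the reacting atoms? You can read that straight off the step as drawn: `COC(=O)[N-:8][N+:6](C)=[CH2:4].C[C:2]#[C:1]CO>>COC(=O)[N:8]1[N:6](C)[CH2:4][C:1](CO)=[C:2]1C`. As drawn, from left to right, this step is a 1,3-dipolar cycloaddition of an azomethine imine to an alkyne. Take the first molecule, `[CH2:4]=[N+:6](C)[N-:8]C(=O)OC`. You see a formal negative charge on N8, and N8 carries the methoxycarbonyl group. Next to it stands N6, with a formal positive charge, a methyl group and a double bond to the methylene end C4. Now the second molecule, `C[C:2]#[C:1]CO`: its triple bond runs between C1 and C2, C1 carries a hydroxymethyl group, and C2 carries a methyl group. Which bonds change? Two bonds form, C4-C1 and N8-C2. C4-N6 drops to a single bond, and C1-C2 drops to a double bond. What is new in `COC(=O)[N:8]1[C:2](C)=[C:1](CO)[CH2:4][N:6]1C`? You have a five-membered ring of N8, N6, C4, C1 and C2, and both nitrogens are now neutral. The ring's double bond carries the hydroxymethyl group at C1 and the methyl group at C2. The geometries come from B3LYP-D3(BJ)/def2-SVP; the barriers, electronic energies in the gas phase, count from the separated molecules. From B3LYP-D3(BJ)/def2-SVP to B3LYP-D3(BJ)/def2-TZVP this step's barrier goes from 2.7 kcal/mol to 7.2 kcal/mol: by +4.5 kcal/mol. The class's own record, 54 steps computed alike: a median move of +3.3 kcal/mol, eight of ten from +2.9 kcal/mol to +4.3 kcal/mol: this step lies over the upper end of that span. Take the barrier at B3LYP-D3(BJ)/def2-SVP of a next step computed alike and add the median of its class; the barrier at B3LYP-D3(BJ)/def2-TZVP should lie within 1.0 kcal/mol of that: of the steps counted, eight of ten or more bear that out. For this step the sum of 2.7 kcal/mol and the median is 6.0 kcal/mol; the barrier at B3LYP-D3(BJ)/def2-TZVP is 7.2 kcal/mol, 1.2 kcal/mol away, outside the allowance; without the median the distance is 4.5 kcal/mol. This step is itself among the 54 steps counted.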